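Question: in `C[C:8](C/[N:9]=[CH:5]\N)=[C:7]=O>>C[C:8]12C[N:9]1[CH:5](N)[C:7]2=O`, what has to happen to the bonds between the labelled atoms, and how high is the barrier of this step? Sorted by what happens to the bonds, this step stands with steps that start from one molecule, from a public data set, recomputed alike, in which likewise a carbon-carbon bond forms, a carbon-nitrogen bond forms, a carbon-carbon double bond becomes a single bond and a carbon-nitrogen double bond becomes a single bond. The class takes in which changing bonds share an atom and leaves out all else in a structure; in size the members go up to 9 non-hydrogen atoms. C5-C7 and C8-N9 have to be made, while C8-C7 and C5-N9 each drop to a single bond. The reactant is one open-chain molecule with a ketene part and an amidine part. In the ketene part, C7 is doubly bonded to C8 and to the oxygen, and C8 bears a methyl group and a methylene group. That methylene group links C8 to N9, the doubly bonded nitrogen of the amidine part. C5, the amidine carbon, carries one hydrogen and an amino group. At the saddle point, the reacting atoms C5, C7, C8 and N9 form a ring of four atoms. The product is a fused bicycle with two new rings sharing the C8-N9 bond: a three-membered ring closed through the methylene group, and a four-membered ring that holds C7 as a ketone carbon. N9 now bears three single bonds, C8 has four carbon or nitrogen neighbours, and C5 keeps its hydrogen and amino group beside N9 and C7. Geometries from B3LYP-D3(BJ)/def2-SVP; on them electronic energies in the gas phase, barriers from the minimum at the reactant end of the path. This step's barrier is 48.7 kcal/mol at B3LYP/def2-SVP and 48.5 kcal/mol at B3LYP-D3(BJ)/def2-SVP: it moves by -0.2 kcal/mol. Over 91 steps of the class, computed alike, that change has a median of -0.4 kcal/mol; its middle eight tenths run from -1.6 kcal/mol to +0.5 kcal/mol: this step lies inside that span. A small median move, -0.4 kcal/mol: the allowance is what to mind; for a next step of this class computed alike, add the class's median to its barrier at B3LYP/def2-SVP and allow 1.2 kcal/mol either way for the barrier at B3LYP-D3(BJ)/def2-SVP: in the class itself that held for eight of ten or more of the steps. With nothing added this step's barriers at B3LYP/def2-SVP and at B3LYP-D3(BJ)/def2-SVP lie 0.2 kcal/mol apart; the class's median added gives a sum of 48.3 kcal/mol, 0.2 kcal/mol away: within the allowance. This step belongs to the 91 steps counted.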